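`Cl/[CH:1]=[CH:5]\[CH:2]=[CH2:7].O=C1C=C(F)C(=O)[CH:8]=[CH:9]1`

Six carbon atoms, C1, C5, C2, C7, C8 and C9, make up the ring in which every bond of this step changes at the saddle point, and the calculation has this saddle point as exo. Four of these atoms come from the chlorinated diene `C=C/C=C\Cl`, whose labelled form is `Cl/[CH:1]=[CH:5]\[CH:2]=[CH2:7]`: C1 bears the chlorine, C5 and C2 are the inner carbons, and C7 is the methylene end. The other two, C8 and C9, are the unsubstituted alkene carbons of the fluorinated quinone `O=C1C=C(F)C(=O)[CH:8]=[CH:9]1`; each of them stands next to one carbonyl group, and the fluorine stands on the other alkene of that molecule, outside the reacting atoms. The drawn structures fix the bookkeeping. C7-C8 forms and C1-C9 forms, so the diene chain is tied at both ends to the quinone. C7-C2 drops to a single bond, C5-C1 drops to a single bond, and C8-C9 drops to a single bond. C2-C5 rises to a double bond. The product `O=C1C=C(F)C(=O)[C@@H:8]2[CH2:7][CH:2]=[CH:5][C@H:1](Cl)[C@H:9]12` is a bicycle in which C1, C8 and C9 are stereocentres.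

The structures say which bonds change; they are silent on the energy. How high is the barrier, and how much does its value depend on the level at which it is evaluated? On the convention, what follows is electronic energy at B3LYP-D3(BJ)/def2-SVP in the gas phase wherever nothing else is named, with each barrier counted from the separated molecules. The saddle point and the minima on both sides were optimised at that level, and each other level is a single point on those structures. At the geometry's own level the step has a barrier in electronic energy above the separated molecules at B3LYP-D3(BJ)/def2-SVP in the gas phase that comes to 14.7 kcal/mol, and the product side is reached with a reaction energy in electronic energy between the separate, relaxed molecules of the two sides at B3LYP-D3(BJ)/def2-SVP in the gas phase that comes to -43.3 kcal/mol.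

What does a second level with the same basis set give? The single points yield a barrier in electronic energy above the separated molecules at ωB97X-D/def2-SVP//B3LYP-D3(BJ)/def2-SVP in the gas phase that comes to 20.4 kcal/mol; in electronic energy in the gas phase, the change from B3LYP-D3(BJ)/def2-SVP to ωB97X-D/def2-SVP//B3LYP-D3(BJ)/def2-SVP raises the barrier, counted from the separated molecules, by 5.7 kcal/mol. For the two sides of the step this level has a reaction energy in electronic energy between the separate, relaxed molecules of the two sides at ωB97X-D/def2-SVP//B3LYP-D3(BJ)/def2-SVP in the gas phase that comes to -50.5 kcal/mol.

And with the other basis set? Here the step has a barrier in electronic energy above the separated molecules at ωB97X-D/6-311+G(d,p)//B3LYP-D3(BJ)/def2-SVP in the gas phase that comes to 22.4 kcal/mol, beside a reaction energy in electronic energy between the separate, relaxed molecules of the two sides at ωB97X-D/6-311+G(d,p)//B3LYP-D3(BJ)/def2-SVP in the gas phase that comes to -45.0 kcal/mol. Against the geometry's own level, in electronic energy in the gas phase, the change from B3LYP-D3(BJ)/def2-SVP to ωB97X-D/6-311+G(d,p)//B3LYP-D3(BJ)/def2-SVP raises the barrier, counted from the separated molecules, by 7.7 kcal/mol.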